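`CC(=O)N(C)[C:9]1=[CH:10][CH:2]=[C:8](C)[CH2:3][S:4](=O)(=O)[CH2:5]1`

In this case the sulfone sulfur S4 lies in a seven-membered ring, bonded to the methylene carbons C3 and C5. C3 is joined to C8, which carries a methyl group, and C5 is joined to C9, which carries the nitrogen of an acetamide group. That nitrogen also bears a methyl group. The ring double bonds run from C9 to C10 and from C2 to C8.

The step as drawn is `CC(=O)N(C)[C:9]1=[CH:10][CH:2]=[C:8](C)[CH2:3][S:4](=O)(=O)[CH2:5]1>>CC(=O)N(C)[C:9](/[CH:10]=[CH:2]\[C:8](C)=[CH2:3])=[CH2:5].O=[S:4]=O`.

As drawn, from left to right, this step is a cheletropic loss of sulfur dioxide from a 2,7-dihydrothiepine 1,1-dioxide to a hexa-1,3,5-triene whose middle double bond is cis along the chain.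

Two bonds break, C3-S4 and C5-S4, and S4 leaves with its two oxygens. In the triene, C3-C8, C2-C10 and C9-C5 rise to double bonds, while C8-C2 and C10-C9 drop to single bonds.

From the structures alone, the forecaster reasoned that the methyl group on C8 and the nitrogen on C9 would help the step. The forecaster thought that sulfur dioxide should leave readily and that the flexible ring should accommodate the transition state. It expected a cost all the same, because two strong carbon-sulfur bonds should stretch at once and the diene would have to flatten. For the overall energy, the forecaster reasoned that the new carbon-carbon pi bonds and the extended conjugation would only partly repay the two lost carbon-sulfur bonds. It therefore expected the products to lie above the reactant in electronic energy.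

Numbers need a convention: unless something else is named, an energy here is an electronic energy at ωB97M-V/def2-TZVP on geometries from B3LYP-D3(BJ)/def2-SVP in the gas phase, and a barrier is counted from the reactant at its lowest located minimum.

For the saddle point, the calculation finds a barrier in electronic energy above the reactant at its lowest located minimum at ωB97M-V/def2-TZVP//B3LYP-D3(BJ)/def2-SVP in the gas phase that comes to 35.3 kcal/mol. The blind forecast of 30.0 kcal/mol for the barrier in electronic energy above the reactant at its lowest located minimum at ωB97M-V/def2-TZVP//B3LYP-D3(BJ)/def2-SVP in the gas phase came out 5.3 kcal/mol too low.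

The same saddle point can be quoted in other kinds of energy. With zero-point energy included, the step shows a barrier in electronic energy with zero-point energy above the reactant at its lowest located minimum at ωB97M-V/def2-TZVP//B3LYP-D3(BJ)/def2-SVP in the gas phase that comes to 33.2 kcal/mol. Enthalpy comes next, with a barrier in enthalpy above the reactant at its lowest located minimum at ωB97M-V/def2-TZVP//B3LYP-D3(BJ)/def2-SVP in the gas phase that comes to 33.4 kcal/mol. Free energy then brings a barrier in free energy (harmonic, 1 atm) above the reactant at its lowest located minimum at ωB97M-V/def2-TZVP//B3LYP-D3(BJ)/def2-SVP in the gas phase that comes to 32.6 kcal/mol.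

The treatment of low modes after Grimme gives each vibration an entropy between that of a harmonic oscillator and that of a free rotor, closer to the rotor the softer the vibration, and it keeps zero-point energy and enthalpy harmonic. That treatment yields a barrier in free energy (low modes after Grimme, 1 atm) above the reactant at its lowest located minimum at ωB97M-V/def2-TZVP//B3LYP-D3(BJ)/def2-SVP in the gas phase that comes to 32.8 kcal/mol. Moving to the other standard state, the harmonic treatment yields a barrier in free energy (harmonic, 1 M) above the reactant at its lowest located minimum at ωB97M-V/def2-TZVP//B3LYP-D3(BJ)/def2-SVP in the gas phase that comes to 32.6 kcal/mol. The Grimme treatment there yields a barrier in free energy (low modes after Grimme, 1 M) above the reactant at its lowest located minimum at ωB97M-V/def2-TZVP//B3LYP-D3(BJ)/def2-SVP in the gas phase that comes to 32.8 kcal/mol.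

The count can also start on the path itself, which gives a barrier in electronic energy above the minimum at the reactant end of the path at ωB97M-V/def2-TZVP//B3LYP-D3(BJ)/def2-SVP in the gas phase that comes to 34.5 kcal/mol.

What remains is where the step leads. The path closes with a 20.3 kcal/mol reaction energy in electronic energy between the minima at the two ends of the path at ωB97M-V/def2-TZVP//B3LYP-D3(BJ)/def2-SVP in the gas phase. Its second value is a 9.2 kcal/mol reaction energy in electronic energy between the minima at the two ends of the path at B3LYP-D3(BJ)/def2-SVP in the gas phase. The step also carries a 26.8 kcal/mol reaction energy in electronic energy between the separate, relaxed molecules of the two sides at ωB97M-V/def2-TZVP//B3LYP-D3(BJ)/def2-SVP in the gas phase. The blind forecast of 8.0 kcal/mol for the reaction energy in electronic energy between the separate, relaxed molecules of the two sides at ωB97M-V/def2-TZVP//B3LYP-D3(BJ)/def2-SVP in the gas phase came out 18.8 kcal/mol too low.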